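Reading the groups off the drawing: `CO/[C:6](=[N:9]\C)[N-:5][N+:1]#[C:8]c1ccccc1>>CO[c:6]1[n:9](C)[c:8](-c2ccccc2)[n:1][n:5]1`. The step drawn here, read from left to right, is a ring closure of an N-imidoyl nitrile imine to a 4H-1,2,4-triazole. At the reacting atoms, C8 carries the phenyl group and is triple-bonded to N1, which has the formal plus charge. N1 is joined to N5, which has the formal minus charge, and N5 is joined to C6. C6 carries the methoxy group and is double-bonded to N9, and N9 carries a methyl group. The open chain runs C8, N1, N5, C6, N9, with C8 and N9 as its two ends. One bond is drawn as new: C8-N9 forms, joining those ends into a five-membered ring of three nitrogens and two carbons. In the same step, C6-N9 drops to a single bond, N5-C6 rises to a double bond, and C8-N1 goes from triple to double. Both formal charges are gone in the neutral product, where N9 bears single bonds to C6, C8 and its methyl group. The geometries come from B3LYP-D3(BJ)/def2-SVP; the barriers, electronic energies in the gas phase, count from the reactant at its lowest located minimum. This step's barrier is 5.7 kcal/mol at B3LYP-D3(BJ)/def2-SVP and 5.8 kcal/mol at B3LYP-D3(BJ)/def2-TZVP: it moves by +0.1 kcal/mol. For that change the class's median is -0.2 kcal/mol over 65 steps computed alike; eight of ten lie between -0.5 kcal/mol and +0.2 kcal/mol; this step lies inside that span. A small median move, -0.2 kcal/mol: the allowance is what to mind; take what B3LYP-D3(BJ)/def2-SVP gives for the barrier of a next step computed alike, add the class's median, and the result estimates the B3LYP-D3(BJ)/def2-TZVP barrier within an allowance of 0.4 kcal/mol: it held in eight of ten or more of these steps. By themselves this step's two barriers differ by 0.1 kcal/mol; the sum with the median, 5.5 kcal/mol, is 0.3 kcal/mol off, within the allowance; here the barrier at B3LYP-D3(BJ)/def2-SVP taken as it is lies nearer than the sum. This step is itself among the 65 steps counted.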